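In `CC[C:3](/[CH:7]=[CH:9]\[CH:6]=[CH:2]\C)=[C:4]=O>>CC[C:3]1=[CH:7][CH:9]=[CH:6][C@@H:2](C)[C:4]1=O`, an ethyl group sits on C3, the outer carbon of the ketene, and C3 also carries the diene chain at C7. At the other end of that chain, C2 bears a methyl group and a hydrogen atom, and its neighbour C6 bears a hydrogen atom alone. C4, the central carbon of the ketene, carries the oxygen atom and no other group. The reactant is an open chain running from C4 through C3, C7, C9 and C6 to C2, with the ketene at one end and the methyl-bearing alkene at the other. The two ends of this chain meet: C4-C2 forms as a new bond between the central carbon of the ketene and the end carbon of the diene. In the same step, C4-C3 drops to a single bond, C3-C7 rises to a double bond, C7-C9 drops to a single bond, C9-C6 rises to a double bond and C6-C2 drops to a single bond. No bond breaks outright in the drawing. The product is a ketone with a new six-membered carbon ring. Its ring carbon C2 now bears the hydrogen atom and the methyl group on a saturated stereocentre, and C4 has become the carbonyl carbon of the ring. A card (a summary in numbers, counted over reactions of one class) of this reaction's class rests on 33 reactions that we have computed ourselves; each is, as drawn, a six-electron ring closure of a dienylketene to a cyclohexa-2,4-dienone; without exception they start from a dienylketene with an (E) methyl group on the diene's end carbon and a group on the ketene's outer carbon. Measured from the minimum at the reactant end of the path, every barrier here is an electronic energy at ωB97M-V/def2-TZVP//B3LYP-D3(BJ)/def2-SVP in the gas phase. With 8.9 kcal/mol as their median, eight of ten of the card's barriers fall between 4.7 kcal/mol and 10.9 kcal/mol. The card checks itself: one member is left out and estimated by the median of the rest, and so each in turn; the mean miss is 1.6 kcal/mol, and for 67% of the members the estimate comes within two kcal/mol. Left out in its turn, this reaction is given 9.0 kcal/mol. 8.7 kcal/mol is the barrier from this reaction's own calculation. The range of eight in ten of the card's barriers has this one inside it. The estimate missed by 0.3 kcal/mol, too high; that is smaller than the card's mean error of 1.6 kcal/mol. At the saddle point, C4-C2 measures 2.16 Å to 2.32 Å in eight of ten of the card's reactions, 2.23 Å by the card's estimate and 2.24 Å in the calculation.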